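Exam question: which bonds change, and between which atoms, in the step `N#C[C@@H]1[C@@H]2[CH2:8][C@@H:3]2[O:5]1>>N#C[C@@H]1[C@H]([CH3:8])[C-:3]=[O+:5]1`? Answer: the cyano group sits on the ring carbon bonded to O5, C3 bears H3, and C8 is a methylene group bonded to C3 and to a ring methine carbon. The bonds that change in this step: a carbon-hydrogen bond forms, a carbon-carbon bond breaks, a carbon-hydrogen bond breaks and a carbon-oxygen single bond becomes a double bond; the members of its class, steps that start from one molecule, drawn from two public data sets and recomputed here, share this pattern. The sorting looks at the changing bonds and at which of them share an atom, at nothing beyond in the molecule; the members hold up to 10 non-hydrogen atoms. The reactant is a neutral bicyclic molecule with five ring atoms, four of them carbon and one oxygen. C3, C8 and the methine carbon form a three-membered ring. C3, O5, the cyano-bearing carbon and the methine carbon form a four-membered ring, and the bond from C3 to the methine carbon belongs to both rings. C3-C8 breaks, so the three-membered ring opens. In the same step C3-H3 breaks and C8-H3 forms, which takes H3 from one end of the broken bond to the other. O5-C3 rises to a double bond. New in the product is a methyl group, made of C8 with its two original hydrogens and the former H3, on the methine carbon. C3 now bears a formal negative charge and O5 a formal positive charge. B3LYP-D3(BJ)/def2-SVP, gas phase, for energies, geometries and harmonic frequencies alike; in this class one molecule passes through the saddle point, and both barriers count from the minimum at the reactant end of the path. At absolute zero the vibrations still hold energy, the zero-point energy; its change up to the saddle point corrects the electronic barrier. This step's barrier: 56.4 kcal/mol in electronic energy, 52.9 kcal/mol with zero-point energy; the correction is -3.5 kcal/mol. -4.3 kcal/mol is the median correction over 199 of the class's steps, and -5.3 kcal/mol to -3.2 kcal/mol holds four in five of them; the step told here lies inside that range. On a further step of the class take 4.3 kcal/mol off the electronic barrier and keep a margin of 1.1 kcal/mol: that held in at least four of five counted steps. Tried on this step: 56.4 kcal/mol with 4.3 kcal/mol taken off comes to 52.1 kcal/mol; the calculation gives 52.9 kcal/mol: 0.8 kcal/mol off, inside the margin.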